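How high is the barrier for this step, and how far does the number depend on the level of theory?

Start with the bonds in `[O:7]=[CH2:9].C=[CH:2][N:5](N)OC>>C=[CH:2][O:7][CH2:9][N:5](N)OC`. C9-N5 forms, C2-O7 forms, N5-C2 breaks, and C9-O7 drops to a single bond. Read the two sides slowly and you can see what that amounts to. On the left, N5 carries three groups: an amino group, a methoxy group and the vinyl group, tied through C2. On the right, N5 still has its amino and methoxy groups, but its third neighbour is now C9, and the vinyl group hangs on O7. The carbon-oxygen unit of the small molecule has been slotted into N5-C2. At the saddle point the reacting atoms C2, N5, C9 and O7 form a ring of four atoms.

That saddle point and the minima on both sides were optimised at B3LYP-D3(BJ)/def2-SVP, and every other level here is a single point on those geometries. That leaves three questions. How high is the barrier at the level of the geometries? What does each of the other levels give for this same saddle point? And how far does each stand from the number of the geometry's own level?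

A word on convention: unless something else is named, an energy here is an electronic energy at B3LYP-D3(BJ)/def2-SVP in the gas phase, and a barrier is counted from the separated molecules. The step faces a barrier in electronic energy above the separated molecules at B3LYP-D3(BJ)/def2-SVP in the gas phase that comes to 48.6 kcal/mol. A single point on those geometries gives a barrier in electronic energy above the separated molecules at B3LYP/def2-SVP//B3LYP-D3(BJ)/def2-SVP in the gas phase that comes to 53.8 kcal/mol. The next level in line, also a single point, yields a barrier in electronic energy above the separated molecules at ωB97M-V/def2-TZVP//B3LYP-D3(BJ)/def2-SVP in the gas phase that comes to 47.7 kcal/mol.

Now for the distances between these numbers. At B3LYP-D3(BJ)/def2-SVP, in electronic energy, the D3(BJ) dispersion term lowers the barrier, counted from the separated molecules, by 5.2 kcal/mol. Turning to the other single point, going from B3LYP-D3(BJ)/def2-SVP to ωB97M-V/def2-TZVP//B3LYP-D3(BJ)/def2-SVP, in electronic energy in the gas phase, moves the barrier, counted from the separated molecules, by 0.8 kcal/mol, which counts as about the same.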